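`C[S:5]Cc1ccco1.CC(=O)[CH2:3][Br:4]`

The sulfur atom S5 carries two carbon groups, a methyl group and a methylene group that links it to a furan ring. In the second molecule the methylene carbon C3 stands between the bromine Br4 and a ketone carbonyl carbon. The reaction as drawn is `C[S:5]Cc1ccco1.CC(=O)[CH2:3][Br:4]>>CC(=O)[CH2:3][S@+:5](C)Cc1ccco1.[Br-:4]`. The step drawn here, read from left to right, is a bimolecular alkylation of a sulfide by an alkyl halide to a sulfonium salt. The S5-C3 bond forms and the C3-Br4 bond breaks in the same step, and two neutral molecules become a cation and a bromide anion.

The forecaster reasoned that the carbonyl next to C3 would make that carbon a better electrophile and would delocalize the charge building on the entering and leaving groups. Bromide should leave easily. The methyl and furfuryl groups on S5 should offer only modest hindrance. The sulfur should act as a soft nucleophile well matched to a soft carbon. The barrier was therefore expected to lie below that of an unactivated primary bromide with a sulfide. For the reaction energy, the forecaster argued that the surrounding medium would stabilize both ions. The new carbon-sulfur bond plus that stabilization should outweigh the lost carbon-bromine bond, and the step should come out moderately downhill.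

The height of the saddle point is the first question. What follows is electronic energy at ωB97M-V/def2-TZVP on geometries from B3LYP-D3(BJ)/ma-def2-SVP (with p functions on hydrogen) in a conductor-like polarizable continuum model of acetonitrile wherever nothing else is named, with each barrier counted from the separated molecules; the geometries were optimised in that medium too. The calculation arrives at a 14.4 kcal/mol barrier in electronic energy above the separated molecules at ωB97M-V/def2-TZVP//B3LYP-D3(BJ)/ma-def2-SVP (with p functions on hydrogen) in a conductor-like polarizable continuum model of acetonitrile. The blind forecast of 16.0 kcal/mol for the barrier in electronic energy above the separated molecules at ωB97M-V/def2-TZVP//B3LYP-D3(BJ)/ma-def2-SVP (with p functions on hydrogen) in a conductor-like polarizable continuum model of acetonitrile came out 1.6 kcal/mol too high, which counts as a hit.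

That number is bare electronic energy, the first of several kinds. Zero-point energy is the vibrational energy that a molecule keeps even in its lowest state. With this term included, the count comes to a 14.8 kcal/mol barrier in electronic energy with zero-point energy above the separated molecules at ωB97M-V/def2-TZVP//B3LYP-D3(BJ)/ma-def2-SVP (with p functions on hydrogen) in a conductor-like polarizable continuum model of acetonitrile. Enthalpy is the next kind of energy. Its count comes to a 15.0 kcal/mol barrier in enthalpy above the separated molecules at ωB97M-V/def2-TZVP//B3LYP-D3(BJ)/ma-def2-SVP (with p functions on hydrogen) in a conductor-like polarizable continuum model of acetonitrile.

Going from electronic energy to free energy (harmonic, 1 atm) at B3LYP-D3(BJ)/ma-def2-SVP (with p functions on hydrogen) in a conductor-like polarizable continuum model of acetonitrile raises the barrier, counted from the separated molecules, by 12.6 kcal/mol. The corresponding figure on the energies used so far is a 27.0 kcal/mol barrier in free energy (harmonic, 1 atm) above the separated molecules at ωB97M-V/def2-TZVP//B3LYP-D3(BJ)/ma-def2-SVP (with p functions on hydrogen) in a conductor-like polarizable continuum model of acetonitrile. The treatment of the low modes is a further choice, and it gives a 28.0 kcal/mol barrier in free energy (low modes after Grimme, 1 atm) above the separated molecules at ωB97M-V/def2-TZVP//B3LYP-D3(BJ)/ma-def2-SVP (with p functions on hydrogen) in a conductor-like polarizable continuum model of acetonitrile. The standard state is the remaining choice. A change of standard state brings a 25.1 kcal/mol barrier in free energy (harmonic, 1 M) above the separated molecules at ωB97M-V/def2-TZVP//B3LYP-D3(BJ)/ma-def2-SVP (with p functions on hydrogen) in a conductor-like polarizable continuum model of acetonitrile. The same change with the other treatment of the low modes brings a 26.2 kcal/mol barrier in free energy (low modes after Grimme, 1 M) above the separated molecules at ωB97M-V/def2-TZVP//B3LYP-D3(BJ)/ma-def2-SVP (with p functions on hydrogen) in a conductor-like polarizable continuum model of acetonitrile.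

So far every barrier has been counted from the separated molecules. The minimum at the reactant end of the path, the complex of the two partners, is a starting point of its own. Counted from it, the calculation has an 18.9 kcal/mol barrier in electronic energy above the complex of the two partners at ωB97M-V/def2-TZVP//B3LYP-D3(BJ)/ma-def2-SVP (with p functions on hydrogen) in a conductor-like polarizable continuum model of acetonitrile. The same minimum also gives a 20.0 kcal/mol barrier in free energy (low modes after Grimme, 1 M) above the complex of the two partners at ωB97M-V/def2-TZVP//B3LYP-D3(BJ)/ma-def2-SVP (with p functions on hydrogen) in a conductor-like polarizable continuum model of acetonitrile.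

What remains is where the step leads. The path has a -8.9 kcal/mol reaction energy in electronic energy between the minima at the two ends of the path at ωB97M-V/def2-TZVP//B3LYP-D3(BJ)/ma-def2-SVP (with p functions on hydrogen) in a conductor-like polarizable continuum model of acetonitrile. The step has a -7.5 kcal/mol reaction energy in electronic energy between the separate, relaxed molecules of the two sides at ωB97M-V/def2-TZVP//B3LYP-D3(BJ)/ma-def2-SVP (with p functions on hydrogen) in a conductor-like polarizable continuum model of acetonitrile. The blind forecast of -6.0 kcal/mol for the reaction energy in electronic energy between the separate, relaxed molecules of the two sides at ωB97M-V/def2-TZVP//B3LYP-D3(BJ)/ma-def2-SVP (with p functions on hydrogen) in a conductor-like polarizable continuum model of acetonitrile came out 1.5 kcal/mol too high, which counts as a hit.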